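In `CS(=O)(=O)n1[cH:3][cH:6][cH:8][cH:7]1` a methylsulfonyl group sits on the ring nitrogen, and that nitrogen is bonded to both C3 and C7. In `COC(=O)C[CH:5]=[O:4]` the aldehyde carbon C5 carries a methylene that leads to the ester group, and O4 is the carbonyl oxygen. The product side is `COC(=O)C[C@H:5]1[C@@H:3]2N(S(C)(=O)=O)[C@@H:7]([CH:8]=[CH:6]2)[O:4]1`. Two bonds form, C3-C5 and C7-O4. C5-O4 drops to a single bond, C3-C6 drops to a single bond, C8-C7 drops to a single bond and C6-C8 rises to a double bond. The step drawn here, read from left to right, is a hetero-Diels-Alder reaction of a diene with a heterodienophile.

The forecaster reasoned that the pyrrole ring would have to surrender stabilisation as C3 and C7 were pyramidalised. The sulfonyl group was expected to weaken that stabilisation only in part. The aldehyde was expected to be a poor partner, with a strong and polarised carbon-oxygen double bond. The forecaster reasoned that the methylene would keep the ester group from conjugating with that carbonyl. The forecaster concluded that the step would be a demanding one. Two new sigma bonds should normally repay the lost carbon-oxygen and ring pi bonds. The forecaster argued that the lost ring stabilisation and the bridged bicyclic framework would nearly cancel that gain. The forecaster inferred that the step would end slightly uphill.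

The level is ωB97M-V/def2-TZVP//B3LYP-D3(BJ)/def2-SVP in the gas phase, the energies are given in electronic energy and a barrier is counted from the separated molecules, unless something else is named. The climb to the saddle point comes out as a barrier of 24.2 kcal/mol at ωB97M-V/def2-TZVP//B3LYP-D3(BJ)/def2-SVP in the gas phase, in electronic energy, above the separated molecules. The blind forecast of 32.0 kcal/mol for the barrier in electronic energy above the separated molecules at ωB97M-V/def2-TZVP//B3LYP-D3(BJ)/def2-SVP in the gas phase was 7.8 kcal/mol too high.

Each kind of energy puts its own number on this same saddle point. Zero-point energy enters with a barrier of 26.8 kcal/mol at ωB97M-V/def2-TZVP//B3LYP-D3(BJ)/def2-SVP in the gas phase, in electronic energy with zero-point energy, above the separated molecules. The enthalpy of activation is the difference in heat content between the saddle point and the starting molecules, with vibrational and thermal energy counted beside the electronic energy. Thermal terms then bring a barrier of 25.7 kcal/mol at ωB97M-V/def2-TZVP//B3LYP-D3(BJ)/def2-SVP in the gas phase, in enthalpy, above the separated molecules. Free energy comes next, as a barrier of 41.3 kcal/mol at ωB97M-V/def2-TZVP//B3LYP-D3(BJ)/def2-SVP in the gas phase, in free energy (harmonic, 1 atm), above the separated molecules. The treatment of low modes gives a barrier of 41.8 kcal/mol at ωB97M-V/def2-TZVP//B3LYP-D3(BJ)/def2-SVP in the gas phase, in free energy (low modes after Grimme, 1 atm), above the separated molecules. The change of standard state gives a barrier of 39.4 kcal/mol at ωB97M-V/def2-TZVP//B3LYP-D3(BJ)/def2-SVP in the gas phase, in free energy (harmonic, 1 M), above the separated molecules, and with both choices in place the figure is a barrier of 39.9 kcal/mol at ωB97M-V/def2-TZVP//B3LYP-D3(BJ)/def2-SVP in the gas phase, in free energy (low modes after Grimme, 1 M), above the separated molecules.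

The starting point of the count is a choice as well. The minimum at the reactant end of the path offers a second zero, with a barrier of 31.0 kcal/mol at ωB97M-V/def2-TZVP//B3LYP-D3(BJ)/def2-SVP in the gas phase, in electronic energy, above the complex of the two partners. Free energy from that zero gives a barrier of 35.5 kcal/mol at ωB97M-V/def2-TZVP//B3LYP-D3(BJ)/def2-SVP in the gas phase, in free energy (harmonic, 1 M), above the complex of the two partners.

The step leads to the bridged product. The two sides show a 6.0 kcal/mol reaction energy at ωB97M-V/def2-TZVP//B3LYP-D3(BJ)/def2-SVP in the gas phase, in electronic energy, between the separate, relaxed molecules of the two sides. The blind forecast of 3.0 kcal/mol for the reaction energy in electronic energy between the separate, relaxed molecules of the two sides at ωB97M-V/def2-TZVP//B3LYP-D3(BJ)/def2-SVP in the gas phase was 3.0 kcal/mol too low. The path has a 12.9 kcal/mol reaction energy at ωB97M-V/def2-TZVP//B3LYP-D3(BJ)/def2-SVP in the gas phase, in electronic energy, between the minima at the two ends of the path. The geometry method gives a 20.2 kcal/mol reaction energy at B3LYP-D3(BJ)/def2-SVP in the gas phase, in electronic energy, between the minima at the two ends of the path.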